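`C=[C:5](C/[C:4](O)=[CH:7]/N)[OH:3]`

The bonds to be made and broken run among four labelled atoms, C4, C5, C7 and O3, of this reaction: `C=[C:5](C/[C:4](O)=[CH:7]/N)[OH:3]>>C=[C:5]1C[C@@:4]1(O)[C@H:7](N)[OH:3]`. Sorted by what happens to the bonds, this step stands with steps that start from one molecule, from a public data set, recomputed at one level, in which likewise a carbon-carbon bond forms, a carbon-oxygen bond forms, a carbon-oxygen bond breaks and a carbon-carbon double bond becomes a single bond. In the steps of one class the same bonds change and the same ones share an atom; the members have at most 10 non-hydrogen atoms.

The reactant is an open chain of five carbons with an amino group at one end and two carbon-carbon double bonds. C5 bears the hydroxyl oxygen O3 and a double bond to a methylene end. One methylene carbon links C5 to C4. C4 bears a hydroxyl group of its own and a double bond to C7, and C7 bears the amino group and one hydrogen. O3 changes its carbon: C5-O3 breaks and C7-O3 forms. In the same step C4-C5 forms across the linking methylene carbon, and C4-C7 drops to a single bond. At the saddle point the reacting atoms C4, C5, O3 and C7 form a ring of four atoms. The product has a new three-membered ring of C4, C5 and the linking methylene carbon. In it C5 bears no oxygen, C4 bears its hydroxyl group and C7 as a side chain, and C7 bears O3 as a hydroxyl group beside the amino group and its hydrogen.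

In this class one molecule passes through the saddle point; its barriers here are measured from the minimum at the reactant end of the path, at B3LYP-D3(BJ)/def2-SVP, gas phase, on that level's own geometries and harmonic frequencies. At absolute zero the vibrations still hold energy, the zero-point energy; its change up to the saddle point corrects the electronic barrier. For this step the calculation gives 88.9 kcal/mol in electronic energy and 85.7 kcal/mol with zero-point energy: its correction is -3.2 kcal/mol. Counted over 120 of the class's steps, the correction has a median of -2.5 kcal/mol; the middle four fifths reach from -3.4 kcal/mol to -1.7 kcal/mol; the step told here lies inside that range. For a further step of the class: its electronic barrier less 2.5 kcal/mol, margin 0.9 kcal/mol: enough in at least four of five counted steps. 88.9 kcal/mol less 2.5 kcal/mol leaves 86.4 kcal/mol; computed: 85.7 kcal/mol; the gap, 0.7 kcal/mol, lies inside the margin.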